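On seeing `C[CH:9]([C:6](N)=[O:3])[C:4](N)=O` set beside `C/[CH:9]=[C:6](/N)[O:3][C:4](N)=O`, the forecaster thought of an acyl-type group that wanders from carbon to oxygen. The structures as drawn show what has to happen. C9 carries a methyl group and two primary amide groups, one built on C6 with the oxygen O3, the other built on C4. In the product C4 sits on O3, and C9 and C6 share a double bond. The C9-C4 bond breaks and the C4-O3 bond forms. C9-C6 rises to a double bond. C6-O3 drops to a single bond. No atom leaves the molecule and no proton changes its place. The reacting atoms C9, C6, O3 and C4 close a ring of four atoms at the transition state.

The forecaster reasoned that a ring so small would not allow the angles at C4 and O3 that good overlap asks for. It reasoned further that the migrating carbon is trigonal and would have to turn between its two termini. In the forecaster's view the donation from the amino groups could not make up for the cost of the geometry. A high barrier was therefore expected. The forecaster judged that the product would lie above the reactant, and it concluded that the transition state should come late. The new carbon-oxygen bond was expected to be fairly short at that point. The breaking carbon-carbon bond was expected to be considerably stretched.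

The geometry of the path is the natural place to begin. In the calculation, the path runs in one stage. The bond that gives way starts from a C9-C4 distance of 1.54 Å at the reactant end of the path, and the optimised saddle point has a C9-C4 distance of 2.15 Å at the transition state. For this distance, the forecast of 2.10 Å for C9-C4 came out 0.05 Å too short, which counts as a hit. The contact between the carbamoyl carbon and the amide oxygen appears in the same structure with a C4-O3 distance of 1.68 Å, and it ends as a C4-O3 distance of 1.39 Å at the product end of the path. The blind forecast of 1.85 Å for C4-O3 at the transition state came out 0.17 Å too long.

Lengths alone do not say how much bonding has been exchanged. Two conventions are needed for that question: the bond orders are of Wiberg's kind, in the IAO basis and the charges are IAO charges, at B3LYP-D3(BJ)/def2-SVP. The ring at the saddle point contains a bond order of 0.54 for C4-O3 at the transition state and a bond order of 0.33 for C9-C4. The two bonds of the ring that stay intact have a bond order of 1.26 for C9-C6 and a bond order of 1.24 for C6-O3. The charges can be followed atom by atom. The migrating carbon goes from C4 with a charge of 0.43 e at the reactant end of the path to C4 with a charge of 0.53 e at the transition state. The carbon that it departs from goes from C9 with a charge of -0.19 e at the reactant end of the path to C9 with a charge of -0.33 e at the transition state. Expressed as progress, C4-O3 stands at 56% of its change in bond order, and C9-C4 stands at 65% of its change in bond order. The analysis also returns a synchronicity of 0.92 at the transition state. Over both bonds, the two forming and breaking bonds have made 61% of their change in bond order on average at the transition state. On the position of the saddle point along the path, the blind forecast that the transition state would be late holds: the saddle point is late.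

The energies remain, and their convention is stated once: what follows is electronic energy at ωB97M-V/def2-TZVP on geometries from B3LYP-D3(BJ)/def2-SVP in the gas phase wherever nothing else is named, with each barrier counted from the minimum at the reactant end of the path. The two ends of the path are separated by a 26.5 kcal/mol reaction energy in electronic energy between the minima at the two ends of the path at ωB97M-V/def2-TZVP//B3LYP-D3(BJ)/def2-SVP in the gas phase. The climb to the four-membered saddle point comes out as a barrier of 70.5 kcal/mol in electronic energy above the minimum at the reactant end of the path at ωB97M-V/def2-TZVP//B3LYP-D3(BJ)/def2-SVP in the gas phase. Against this value, the blind forecast of 50.0 kcal/mol for the barrier in electronic energy above the minimum at the reactant end of the path at ωB97M-V/def2-TZVP//B3LYP-D3(BJ)/def2-SVP in the gas phase came out 20.5 kcal/mol too low.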